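How close can someone get to the barrier and the transition state of this step by reading the structures alone?

Let us begin with what the forecaster could see, which was the drawn reaction: `C[C:6](C)=[O+:5][O-:8].FC(F)(F)c1cccc(C[OH:2])c1>>C[C:6](C)([O:5][OH:8])[O:2]Cc1cccc(C(F)(F)F)c1`. It could also see the bonds that change: C6-O2 forms, O8-H2 forms, O2-H2 breaks, and C6-O5 drops to a single bond. What it could not see was any number from the calculation: any energy, any distance, any bond order. Let me first say what kind of step this is.

The step drawn here, read from left to right, is a gas-phase addition of the O-H bond of a single water or alcohol molecule across a carbonyl oxide.

Partner A is `C[C:6](C)=[O+:5][O-:8]`, which bears O5, C6 and O8, and partner B is `[OH:2]Cc1cccc(C(F)(F)F)c1`, which bears O2 and H2. In partner A, C6 carries two methyl groups and a double bond to O5, which bears the formal positive charge, and O8 bears the formal negative charge. In partner B, O2 sits on a benzylic carbon, and a trifluoromethyl group stands on the ring.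

The forecaster reasoned that O2 would add to C6 while H2 moved across to O8. It reasoned that the positive character of C6 and the anionic character of O8 would let the alcohol act at both ends in one move. It thought the two methyl groups would feed electron density into the carbonyl oxide and would make C6 a poorer target. It reasoned that they would also stand in the way of the incoming alcohol, so that the barrier should exceed that of the simplest carbonyl oxides. The forecaster judged that the trifluoromethyl group would make the proton slightly more acidic and O2 slightly less nucleophilic, and that these effects would largely cancel. The forecaster concluded that the methyl groups alone would fix the height of the barrier. The forecaster expected C6-O2 to be still long at the transition state because addition to that carbon would begin from a distance. It pictured H2 standing between O2 and O8, and it thought the transfer would be under way but unfinished. The forecaster concluded that partial progress in both forming bonds would place the transition state in the central region.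

Now for the calculation, and the energies come first. Energies are given in electronic energy at ωB97M-V/def2-TZVP//B3LYP-D3(BJ)/def2-SVP in the gas phase, unless something else is named, and a barrier is counted from the complex of the two partners. Across the whole step the calculation has a reaction energy of -25.5 kcal/mol in electronic energy between the minima at the two ends of the path at ωB97M-V/def2-TZVP//B3LYP-D3(BJ)/def2-SVP in the gas phase. For the climb, the computed profile has a barrier in electronic energy above the complex of the two partners at ωB97M-V/def2-TZVP//B3LYP-D3(BJ)/def2-SVP in the gas phase that comes to 12.9 kcal/mol. The blind forecast of 9.0 kcal/mol for the barrier in electronic energy above the complex of the two partners at ωB97M-V/def2-TZVP//B3LYP-D3(BJ)/def2-SVP in the gas phase came out 3.9 kcal/mol too low.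

Next comes the geometry, starting with the new bond at C6. The finished bond in the product has a C6-O2 distance of 1.43 Å at the product end of the path. The optimised saddle point has a C6-O2 distance of 2.10 Å at the transition state. The forecast of 1.95 Å for C6-O2 came out 0.15 Å too short, which counts as a hit.

Then we follow the proton. Its journey starts from an O2-H2 distance of 0.99 Å at the reactant end of the path, and the saddle point has an O2-H2 distance of 1.14 Å at the transition state. On the receiving oxygen, the path ends with an O8-H2 distance of 0.98 Å at the product end of the path, and the saddle point has an O8-H2 distance of 1.33 Å at the transition state. The forecast of 1.35 Å for O8-H2 came out 0.02 Å too long, which counts as a hit.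

The motion across the saddle point comes with a single imaginary frequency of 687i cm-1, and the path runs in one stage. Of the stretching of the three forming and breaking bonds in the imaginary mode, O8-H2 makes up 58%, and of the stretching of the three forming and breaking bonds in the imaginary mode, C6-O2 makes up 5%.

Bending both molecules into this geometry has a price. The electronic distortion energy of partner A at B3LYP-D3(BJ)/def2-SVP in the gas phase, 17.2 kcal/mol, is larger than that of partner B, 14.8 kcal/mol. Set against that cost stands an electronic interaction energy of -41.3 kcal/mol between the two distorted partners at the transition state at B3LYP-D3(BJ)/def2-SVP in the gas phase.

The last question is the look of the transition state. Bond orders are Wiberg bond orders in the IAO basis, at B3LYP-D3(BJ)/def2-SVP. The saddle point carries a bond order of 0.29 for C6-O2 at the transition state, a bond order of 0.37 for O8-H2 and a bond order of 0.52 for O2-H2. Beside these stands a bond order of 1.35 for C6-O5. Along the path O8-H2 and O2-H2 change together. The three forming and breaking bonds have made 31% of their change in bond order on average at the transition state. The blind forecast that the transition state would be central does not hold: the transition state is early.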